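`COc1ccc([C:4](=O)[O:2]/[CH:7]=[CH:3]\[CH:1]=[N:9]\C)cc1`

What does it do to this acyl shift from oxygen to nitrogen when the 4-methoxyphenyl group on C4 is replaced by a 4-nitrophenyl group?

Let us start with the drawings. The 4-methoxyphenyl member is `C/[N:9]=[CH:1]/[CH:3]=[CH:7]\[O:2][C:4](=O)c1ccc(OC)cc1` and the 4-nitrophenyl member is `C/[N:9]=[CH:1]/[CH:3]=[CH:7]\[O:2][C:4](=O)c1ccc([N+](=O)[O-])cc1`. In both, C4 is a carbonyl carbon that carries the aryl ring and is bonded to O2. O2 sits on the chain C7, C3, C1, which ends at N9, and N9 bears a methyl group. Written out for the 4-methoxyphenyl member, the step is `COc1ccc([C:4](=O)[O:2]/[CH:7]=[CH:3]\[CH:1]=[N:9]\C)cc1>>COc1ccc([C:4](=O)[N:9](C)/[CH:1]=[CH:3]\[CH:7]=[O:2])cc1`. N9-C4 forms and O2-C4 breaks. Along the chain, N9-C1 drops to a single bond, C1-C3 rises to a double bond, C3-C7 drops to a single bond and C7-O2 rises to a double bond. The varied group stands directly on C4, the atom where one bond forms and another breaks. Its methoxy or nitro substituent sits at the ring position opposite the attachment to C4.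

What would one expect from these structures alone? The forecaster reasoned that the step was a nucleophilic acyl substitution at C4. It reasoned that negative charge would build up on the carbonyl oxygen and on O2 while C4 moved toward a tetrahedral arrangement. The forecaster expected the nitro group to make C4 more electrophilic toward N9 and, mistakenly, the departing oxygen fragment a better leaving group; in fact that fragment does not carry the aryl ring and is the same in both members. On the same reasoning, the forecaster argued that the methoxy group would do the opposite. It expected the 4-nitrophenyl member to have the lower barrier, and it expected a clear gap between the two members.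

The level is ωB97M-V/def2-TZVP//B3LYP-D3(BJ)/def2-SVP in the gas phase and the energies are given in electronic energy, unless something else is named; a barrier is counted from the reactant at its lowest located minimum. On the direction of the substituent effect, the blind forecast that the 4-nitrophenyl member would have the lower barrier holds: the barrier in electronic energy above the reactant at its lowest located minimum at ωB97M-V/def2-TZVP//B3LYP-D3(BJ)/def2-SVP in the gas phase for the 4-nitrophenyl member, 12.7 kcal/mol, is lower than that for the 4-methoxyphenyl member, 13.9 kcal/mol. The blind forecast of 4.0 kcal/mol for the gap by which the 4-nitrophenyl member would lie below the other, both barriers taken in electronic energy above the reactant at its lowest located minimum at ωB97M-V/def2-TZVP//B3LYP-D3(BJ)/def2-SVP in the gas phase, came out 2.8 kcal/mol too large. The barrier in electronic energy above the reactant at its lowest located minimum at ωB97M-V/def2-TZVP//B3LYP-D3(BJ)/def2-SVP in the gas phase of the 4-methoxyphenyl member lies 1.2 kcal/mol above that of the 4-nitrophenyl member.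

Next, look at the two transition states, bond by bond. By bond order is meant the Wiberg bond order in the IAO basis, at B3LYP-D3(BJ)/def2-SVP. The change stands on C4. The bond to ask about is N9-C4, the new bond to the carbon that carries the ring, and then O2-C4, the bond that is lost at that same carbon. For these bonds and for how evenly they change, the two members are about the same in the mean share of their change in bond order that the two forming and breaking bonds have made, the share of its change in bond order that N9-C4 has made, the share of its change in bond order that O2-C4 has made and the synchronicity, all at the transition state. The transition state is early in both members.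

Where does the step end? The reaction energy in electronic energy between the separate, relaxed molecules of the two sides at ωB97M-V/def2-TZVP//B3LYP-D3(BJ)/def2-SVP in the gas phase for the 4-methoxyphenyl member, -4.9 kcal/mol, is lower than that for the 4-nitrophenyl member, -3.6 kcal/mol.

Last, put a second pair of barriers beside the first: the barrier in electronic energy above the reactant at its lowest located minimum at B3LYP-D3(BJ)/def2-SVP in the gas phase for the 4-nitrophenyl member, 11.0 kcal/mol, is lower than that for the 4-methoxyphenyl member, 13.1 kcal/mol.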